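The methoxymethyl member is drawn as `COC[C@@H:9](C)[CH2:1][O:5][CH:7]=[O:4]>>COC[C:9](C)=[CH2:1].[O:5]=[CH:7][OH:4]`, the ethoxy member as `CCO[C@H:9](C)[CH2:1][O:5][CH:7]=[O:4]>>CCO[C:9](C)=[CH2:1].[O:5]=[CH:7][OH:4]`.

Taken from left to right as drawn, each of the two reactions is an ester pyrolysis (syn elimination of an acid from a carboxylic or carbonic ester).

The two structures differ in the group on C9: a methoxymethyl group in the methoxymethyl member, an ethoxy group in the ethoxy member. On the left-hand side of each reaction stands one molecule, a formate ester, in which C1 carries O5 and C9 carries H9, C1, a methyl group and the varied group. On the right-hand side stand two molecules: an alkene with C9 and C1 as its doubly bonded carbons, and formic acid. In both reactions the H9-O4 bond forms, while the H9-C9 and C1-O5 bonds break. C9-C1 rises to a double bond, O5-C7 rises to a double bond, and C7-O4 drops to a single bond. The varied group sits on C9 on both sides, on an atom whose bonds change. In the methoxymethyl member it is attached through its methylene carbon, in the ethoxy member through its oxygen.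

Either member's reaction energy is a difference between the separate, relaxed molecules of the two sides: right-hand side less left-hand side; the structures of reactants and products were optimised once, at B3LYP-D3(BJ)/def2-SVP, and their harmonic frequencies come from that level too; the reaction energies compared come from the single level B3LYP-D3(BJ)/def2-SVP, for the gas phase; lower means further towards the negative; at 1.0 kcal/mol or less apart, two reaction energies are too close to call; free energy is meant at 298.15 K, with each molecule as an ideal gas at 1 atm; both reactions split one molecule into two; the entropy gained with the new free motion enters only the free energy, with a minus sign.

For the reaction energy in electronic energy the calculation returns 19.9 kcal/mol for the methoxymethyl member and 12.2 kcal/mol for the ethoxy member, so that the ethoxy member lies 7.7 kcal/mol lower.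

In free energy the methoxymethyl member shows a reaction energy of 3.7 kcal/mol, the ethoxy member one of -3.1 kcal/mol: the ethoxy member is lower in reaction energy by 6.8 kcal/mol.

The ethoxy member's reaction energy less the methoxymethyl member's equals the energy of an exchange on paper, in which the ethoxy member's reaction runs forwards and the methoxymethyl member's backwards.

Between electronic energy and free energy the shifts in reaction energy are -16.2 kcal/mol for the methoxymethyl member, -15.3 kcal/mol for the ethoxy member; that takes the difference from -7.7 kcal/mol to -6.8 kcal/mol: a change of 0.9 kcal/mol.

In this class, where 204 pairs of 220 reactions are counted, this change of the kind of energy shifts a reaction energy by 14.7 kcal/mol and the difference within a pair by 0.6 kcal/mol, median sizes; in eight pairs out of ten the difference changes by at most 1.1 kcal/mol; for the 128 pairs that can be ranked in electronic energy, the ranking in free energy is the same in 111, reversed in none and too close to call in 17; this pair was itself counted for the class.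

On a further pair from this class, the difference in free energy can be put equal to the one in electronic energy, a rule that is off by 1.1 kcal/mol or less eight times out of ten; the lower member stays the lower in 111 of 128 pairs that can be ranked; single reaction energies are shifted at least twice as much, 14.7 kcal/mol against 0.6 kcal/mol in the median; the 1.1 kcal/mol reflects how the differences scatter, not how accurate the harmonic treatment is.

This pair's own difference changes by 0.9 kcal/mol between the two settings, within the rule's 1.1 kcal/mol; and the ethoxy member keeps the lower reaction energy from electronic energy to free energy.

How often such an estimate holds was counted on some computed cases of the class; for further cases it may hold less often.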